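Which atoms of these two molecules join, and what does each of them carry in the product?

Start with the drawing, `CC(=O)[N-:7][N+:5](C)=[CH2:4].C[C:1]#[C:9]CO>>CC(=O)[N:7]1[N:5](C)[CH2:4][C:1](C)=[C:9]1CO`: on the left, N7 carries an acetyl group and a formal negative charge, N5 carries a methyl group and a formal positive charge, and C4 is a methylene end, double-bonded to N5. In the partner `C[C:1]#[C:9]CO`, a four-carbon alkyne, C1 carries a methyl group and C9 a hydroxymethyl group. The step drawn here, read from left to right, is a 1,3-dipolar cycloaddition of an azomethine imine to an alkyne.

The azomethine imine `[CH2:4]=[N+:5](C)[N-:7]C(C)=O` offers its two ends, C4 and N7, with N5 between them, and the alkyne offers C1 and C9. C4-C1 forms, joining the methylene end to the alkyne carbon with the methyl group. N7-C9 forms, joining the nitrogen with the acetyl group to the alkyne carbon with the hydroxymethyl group. These two new bonds close a five-membered ring of N7, N5, C4, C1 and C9 in the product `CC(=O)[N:7]1[C:9](CO)=[C:1](C)[CH2:4][N:5]1C`. Nothing is gone outright: C4-N5 drops to a single bond, and C1-C9 drops to a double bond. In the product, N5 and N7 carry no formal charge, and C1 and C9 are the two alkene carbons of the ring.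

Both levels are run on one set of geometries, from B3LYP-D3(BJ)/def2-SVP; the energies are electronic, in the gas phase; by reaction energy is meant the difference between the separate, relaxed molecules of the two sides. At B3LYP-D3(BJ)/def2-SVP this step's reaction energy is -69.7 kcal/mol; at ωB97M-V/def2-TZVP it is -67.1 kcal/mol; that is a shift of +2.6 kcal/mol. Within the class, over 137 counted steps, the shift has its median at +1.7 kcal/mol; +0.7 kcal/mol to +2.8 kcal/mol holds eight of ten; this step is among those counted and lies inside that span. On a further step of the class, add 1.7 kcal/mol to the value at B3LYP-D3(BJ)/def2-SVP, and the result estimates that step's reaction energy at ωB97M-V/def2-TZVP, give or take 1.1 kcal/mol, as far as that span reaches from the median; the margin tells how well the one level can stand in for the other in this class, not how accurate either is. For this step the rule yields -69.7 kcal/mol plus 1.7 kcal/mol, that is -68.0 kcal/mol; at ωB97M-V/def2-TZVP the calculation gives -67.1 kcal/mol, a gap of 0.9 kcal/mol, inside the margin.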